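Two bonds have to be made in `[N-:2]=[N+:1]=[O:5].CC(C)(C)[CH:3]=[C:6](C)C>>CC(C)(C)[C@H:3]1[N:2]=[N:1][O:5][C:6]1(C)C`: O5-C6 and N2-C3. The step drawn here, read from left to right, is a 1,3-dipolar cycloaddition of nitrous oxide to an alkene. Nitrous oxide, `[N-:2]=[N+:1]=[O:5]`, is drawn as a chain of three atoms: N2 carries the formal negative charge, the central N1 carries the formal positive charge, and O5 stands at the other end, doubly bonded to N1. The alkene, `C[C:6](C)=[CH:3]C(C)(C)C`, has its double bond between C3 and C6. C3 bears one hydrogen and a tert-butyl group, and C6 bears two methyl groups. O5-N1 drops to a single bond, and C6-C3 drops to a single bond. In the product, `CC(C)(C)[C@H:3]1[N:2]=[N:1][O:5][C:6]1(C)C`, the new five-membered ring carries no formal charges. C3 is now a stereocentre bearing hydrogen, the tert-butyl group, N2 and C6, and C6 is a quaternary carbon bearing O5, C3 and two methyl groups. Barriers from the separated molecules, in electronic energy, in the gas phase, on geometries optimised at B3LYP-D3(BJ)/def2-SVP. 30.9 kcal/mol at M06-2X/def2-TZVP, 27.8 kcal/mol at ωB97M-V/def2-TZVP: this step's barrier moves by -3.1 kcal/mol between the two. Computed alike, 284 steps of its class show a median move of -2.9 kcal/mol; between -3.3 kcal/mol and -2.6 kcal/mol fall eight of ten moves: this step lies inside that span. What carries over to a next step computed alike is the barrier at M06-2X/def2-TZVP plus the class's median, with an allowance of 0.4 kcal/mol, as an estimate of the barrier at ωB97M-V/def2-TZVP: of the steps counted, eight of ten or more bear that out. Before anything is added, this step's two barriers stand 3.1 kcal/mol apart; once the median is added the distance is 0.2 kcal/mol (the sum: 28.0 kcal/mol): within the allowance. This step is one of the 284 steps counted.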